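`CC(C)[C:1]#[N+:3][O-:8].C[C:9](Cl)=[CH2:2]`

Five atoms carry all the bond changes at the saddle point: C1, N3 and O8 come from `CC(C)[C:1]#[N+:3][O-:8]`, while C9 and C2 come from `C[C:9](Cl)=[CH2:2]`. They close up into a ring of five reacting atoms there. Reading the drawn structures: C1-C9 forms and O8-C2 forms. C1-N3 is drawn triple on the left and double in the product. C9-C2 drops to a single bond. The product is `CC(C)[C:1]1=[N:3][O:8][CH2:2][C@:9]1(C)Cl`. In it, C9 holds the methyl group and the chlorine and is joined to C1, which bears the isopropyl group. The methylene end C2 sits on O8. The formal charges on N3 and O8 are gone in the product.

Note to self on how the numbers were made. The saddle point and the minima on both sides were optimised at B3LYP-D3(BJ)/def2-SVP in the gas phase. The other two levels are single points on those structures.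

What I want to keep from this entry: how high is the barrier for this step, and how does the number differ when the level is changed while the structures stay as they are? What does a change of level with the basis set kept do to it? What does the change to the level with the other basis set do?

Convention for everything that comes next: energies are given in electronic energy at B3LYP-D3(BJ)/def2-SVP in the gas phase, unless something else is named, and a barrier is counted from the separated molecules.

Shifts come before the barriers themselves, and the level that keeps the basis set opens the list. In the calculation, going from B3LYP-D3(BJ)/def2-SVP to PBE0-D3(BJ)/def2-SVP//B3LYP-D3(BJ)/def2-SVP, in electronic energy in the gas phase, moves the barrier, counted from the separated molecules, by 0.4 kcal/mol, which counts as about the same. For the other level, going from B3LYP-D3(BJ)/def2-SVP to ωB97X-D/6-311+G(d,p)//B3LYP-D3(BJ)/def2-SVP, in electronic energy in the gas phase, raises the barrier, counted from the separated molecules, by 5.6 kcal/mol.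

Now the barriers themselves, in the same order of levels. On the geometry's own level this step has a barrier of 11.8 kcal/mol in electronic energy above the separated molecules at B3LYP-D3(BJ)/def2-SVP in the gas phase. The single points then give a barrier of 12.1 kcal/mol in electronic energy above the separated molecules at PBE0-D3(BJ)/def2-SVP//B3LYP-D3(BJ)/def2-SVP in the gas phase. The remaining level yields a barrier of 17.4 kcal/mol in electronic energy above the separated molecules at ωB97X-D/6-311+G(d,p)//B3LYP-D3(BJ)/def2-SVP in the gas phase.

Reaction energies get their own paragraph, again level by level. How does the product stand against the two separate reactants? Computed for the ring closure is a reaction energy in electronic energy between the separate, relaxed molecules of the two sides at B3LYP-D3(BJ)/def2-SVP in the gas phase that comes to -41.3 kcal/mol. Next in line comes a reaction energy in electronic energy between the separate, relaxed molecules of the two sides at PBE0-D3(BJ)/def2-SVP//B3LYP-D3(BJ)/def2-SVP in the gas phase that comes to -47.1 kcal/mol. To close the entry, the calculation finds a reaction energy in electronic energy between the separate, relaxed molecules of the two sides at ωB97X-D/6-311+G(d,p)//B3LYP-D3(BJ)/def2-SVP in the gas phase that comes to -44.1 kcal/mol.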